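The bonds to settle in `CC(=O)O[C:4]1=[CH:8][CH:9]=[C:2](C)[CH2:3][S:7](=O)(=O)[CH2:1]1>>CC(=O)O[C:4](/[CH:8]=[CH:9]\[C:2](C)=[CH2:3])=[CH2:1].O=[S:7]=O` are C3-S7 and C1-S7: both break, and S7 leaves the ring. The step drawn here, read from left to right, is a cheletropic loss of sulfur dioxide from a 2,7-dihydrothiepine 1,1-dioxide to a hexa-1,3,5-triene whose middle double bond is cis along the chain. The reactant `CC(=O)O[C:4]1=[CH:8][CH:9]=[C:2](C)[CH2:3][S:7](=O)(=O)[CH2:1]1` is a seven-membered ring of six carbons and one sulfur. S7 bears two oxygens and has the methylene carbons C1 and C3 on either side. C1 is joined to C4, which carries the acetate ester group through an oxygen and has a double bond to C8. C3 is joined to C2, which carries a methyl group and has a double bond to C9. C8 and C9 each bear one hydrogen and are joined by a single bond. In the open chain of `[CH2:3]=[C:2](C)/[CH:9]=[CH:8]\[C:4](=[CH2:1])OC(C)=O`, C1 and C3 are methylene ends at the two termini. C1-C4, C3-C2 and C9-C8 each rise to a double bond. C8-C4 and C2-C9 each drop to a single bond. S7 departs with its two oxygens as `O=S=O`. On geometries from B3LYP-D3(BJ)/def2-SVP throughout: electronic energies in the gas phase, with barriers from the reactant at its lowest located minimum. The barrier of this step: 19.1 kcal/mol at B3LYP-D3(BJ)/def2-SVP; 35.8 kcal/mol at ωB97M-V/def2-TZVP; the move, +16.7 kcal/mol. That move has a median of +16.9 kcal/mol in its class (109 steps computed alike) and runs from +16.1 kcal/mol to +17.3 kcal/mol in eight of ten: this step lies inside that span. The barrier at ωB97M-V/def2-TZVP of a next step computed alike is estimated by its barrier at B3LYP-D3(BJ)/def2-SVP with the class's median added, give or take 0.8 kcal/mol: eight of ten or more of the counted steps lay inside. This step's own two misses: 16.7 kcal/mol with nothing added, 0.2 kcal/mol with the median added (36.0 kcal/mol against 35.8 kcal/mol); the second is within the allowance. This step is not among the 109 steps counted.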